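Start with the groups on the reacting atoms, which you can read straight off the drawing: `C/[N:2]=[N+:1](\C)[N-:8]C(=O)C(F)(F)F.COC(=O)C[C:6]#[CH:9]>>COC(=O)C[C:6]1=[CH:9][N:8](C(=O)C(F)(F)F)[N:1](C)[N:2]1C`. The step drawn here, read from left to right, is a 1,3-dipolar cycloaddition of an azimine to an alkyne. What does the azimine bring to the step? It is an open chain of three nitrogen atoms, running N2, N1, N8. N2 is an end of that chain: it carries a methyl group and is doubly bonded to N1. N1, the middle atom, bears the formal positive charge and a methyl group of its own. N8 is the other end: it bears the formal negative charge and an acyl group, a carbonyl whose carbon carries a trifluoromethyl group. And the alkyne? Its triple bond joins C6 and C9. C9 is the terminal carbon and carries one hydrogen. C6 carries a methylene group, which is bonded to the carbonyl carbon of a methyl ester. Which end of the chain meets which end of the alkyne? As drawn, the methyl-bearing end meets the substituted alkyne carbon, and the acyl-bearing end meets the terminal one. Two new bonds form: N2-C6 closes on one side and N8-C9 on the other. What happens to the multiple bonds? N2-N1 drops to a single bond, and C6-C9 drops to a double bond. The product is a five-membered ring of two carbon and three nitrogen atoms, and it carries no formal charge. All barriers rest on electronic energies from B3LYP-D3(BJ)/def2-SVP; the structures are the gas-phase ones throughout, and a solvent model is laid on them in single-point calculations; as its zero a barrier has the separated molecules. For this step the calculation gives a barrier of 3.4 kcal/mol in the gas phase and of 8.2 kcal/mol in a conductor-like polarizable continuum model of toluene; that makes a shift of +4.8 kcal/mol. Among the steps counted for the class, 406 in all, the median of the shifts is +2.0 kcal/mol, and +0.8 kcal/mol to +3.3 kcal/mol is the span of eight in ten; this step belongs to those counted and lies above that span. Should a further step of the class come up, the barrier in the gas phase plus 2.0 kcal/mol serves as the estimate of the one in the conductor-like model of toluene; the margin that goes with the estimate is 1.3 kcal/mol (so far does the span reach from its median); the margin is as wide as the shift scatters in the class and says nothing of a model's accuracy; the margin of this class is larger than half of its median shift (1.3 kcal/mol against 2.0 kcal/mol): in eight of ten counted steps the barrier shifts the same way, by +0.8 kcal/mol at one end and +3.3 kcal/mol at the other. Taking this step as the case, 3.4 kcal/mol plus 2.0 kcal/mol is 5.4 kcal/mol; the calculation in the conductor-like model of toluene gives 8.2 kcal/mol, a distance of 2.8 kcal/mol, outside the margin; had nothing been added, 4.8 kcal/mol would lie between the two. This step's gas-phase barrier is better taken from ωB97M-V/def2-TZVP, which on the same geometries gives 11.2 kcal/mol.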